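The methyl member: `C[C:3]#[N+:7][CH2-:5].CC(=O)OC[C:4]#[C:8]C>>CC(=O)OC[C:4]1=[C:8](C)[CH2:5][N:7]=[C:3]1C`

The hydrogen member: `[CH:3]#[N+:7][CH2-:5].CC(=O)OC[C:4]#[C:8]C>>CC(=O)OC[C:4]1=[C:8](C)[CH2:5][N:7]=[CH:3]1`

The two reactions shown share their class: either one, taken from left to right as drawn, is a 1,3-dipolar cycloaddition of a nitrile ylide to an alkyne.

The alkyne on the left-hand side is the same in the methyl member and the hydrogen member: C4 and C8 are joined by a triple bond, C4 carries the acetoxymethyl chain and C8 a methyl group. Beside it stands the nitrile ylide, in which N7 bears a positive formal charge, is triply bonded to C3 and singly bonded to C5, and C5 is a methylene end with a negative formal charge. The right-hand side of each reaction is a single molecule, a five-membered ring of C3, C4, C8, C5 and N7. Two bonds are new there: C3-C4 forms and C5-C8 forms. C4-C8 drops to a double bond, and the triple bond between carbon and nitrogen in the ylide becomes a double bond in the ring. The two formal charges are gone. The one group that is changed stands on C3, a methyl group in the methyl member and a hydrogen atom in the hydrogen member. On both sides of each reaction it sits directly on this atom, whose bonds change: on the left at the triply bonded carbon, on the right at the ring carbon that carries the double bond to nitrogen.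

What is compared throughout is the reaction energy at B3LYP-D3(BJ)/def2-SVP in the gas phase; a difference of 1.0 kcal/mol or less is too close to call; above that, the lower reaction energy is the more negative or less positive one; neither kind of energy has structures of its own: structures and harmonic frequencies are those of B3LYP-D3(BJ)/def2-SVP; for both members the reaction energy is taken between the separate, relaxed molecules of the two sides, right-hand side less left-hand side; each free energy is that of ideal gases at 1 atm and 298.15 K; both reactions join two molecules into one; the entropy lost with the free motion of two molecules enters only the free energy, with a plus sign. In electronic energy, -95.4 kcal/mol is computed as the reaction energy of the methyl member, -93.5 kcal/mol as that of the hydrogen member; the methyl member's reaction energy is the lower of the two, by 1.9 kcal/mol. Taken in free energy, the reaction energy is -74.8 kcal/mol in the methyl member's case and -73.9 kcal/mol in the hydrogen member's, 0.9 kcal/mol from each other: no lower member is named. Subtracting the methyl member's reaction energy from the hydrogen member's gives the energy of a formal exchange: the hydrogen member's reaction forwards, the methyl member's backwards. From electronic energy to free energy, +20.6 kcal/mol is the shift of the methyl member's reaction energy and +19.6 kcal/mol that of the hydrogen member's; the difference between the two changes by 1.0 kcal/mol, from +1.9 kcal/mol to +0.9 kcal/mol. The count for this class covers 330 pairs built from 305 reactions: by size, reaction energies shift by 19.2 kcal/mol in the median and differences change by 0.4 kcal/mol; eight in ten differences change by no more than 0.8 kcal/mol; a lower member can be named in electronic energy in 193 pairs: in free energy the same member is lower in 169, the other in none, and the call is too close in 24; the pairs counted for the class include this pair. On a further pair from this class, the difference in free energy can be put equal to the one in electronic energy, a rule that is off by 0.8 kcal/mol or less eight times out of ten; of the 193 ranked pairs the ranking survives in 169; for a single reaction energy the median shift is 19.2 kcal/mol: at least twice a difference's 0.4 kcal/mol; agreement between the two settings is counted; the accuracy of the harmonic treatment is a separate matter. This pair's own difference changes by 1.0 kcal/mol between the two settings, outside the rule's 0.8 kcal/mol; the ranking that can be given in electronic energy, with the methyl member lower, is too close to call in free energy.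

How often such an estimate holds was counted on some computed cases of the class; for further cases it may hold less often.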